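The forecaster could see the structures of the step, the bonds that change, the level and the medium; it saw no number of the calculation. The step as drawn is `Clc1cccc(-c2cc[n:3][c:7]([N:4]=[N+:5]=[N-:6])c2)c1>>Clc1cccc(-c2cc[n:3]3[n:6][n:5][n:4][c:7]3c2)c1`. The step drawn here, read from left to right, is an azide-tetrazole ring closure. The reactant has a six-membered ring that holds N3, and C7 stands next to N3 in that ring. C7 carries an azide chain of three nitrogens, N4, N5 and N6, with N6 at its free end. A chlorophenyl group sits on the ring carbon opposite N3. The one new bond is N3-N6, and no bond is drawn as breaking. The product carries a five-membered ring fused onto the six-membered ring, and the chlorophenyl group stays where it was.

The forecaster reasoned that N3 would act as a nucleophile toward N6. The forecaster pictured a concerted closure of a conjugated chain, with the lone pair on N3 engaging the end of the azide. The chain would first have to lie in the plane and turn toward N3, and that rotation would be part of the cost. Bending the azide should also give up some of its conjugation with the ring. The chlorophenyl group was expected to lower the electron density at N3 slightly and to nudge the barrier up. The forecaster inferred a value for the barrier from these costs. The forecaster expected a bent, partly delocalized ring at the saddle point. The N3-N6 contact there should lie well short of the nonbonded separation and far above the final single-bond length. The forecaster weighed that contact against the electronic reorganization still to come and judged the transition state central.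

For the energies of the step, the level is ωB97M-V/def2-TZVP//B3LYP-D3(BJ)/def2-SVP in the gas phase and the energies are given in electronic energy, unless something else is named; a barrier is counted from the reactant at its lowest located minimum. The overall balance of the closure comes to a reaction energy of -4.0 kcal/mol in electronic energy between the separate, relaxed molecules of the two sides at ωB97M-V/def2-TZVP//B3LYP-D3(BJ)/def2-SVP in the gas phase. How far does a surrounding medium move the climb? Two continuum treatments of each of two solvents are at hand. In the first treatment, going from the gas phase to a conductor-like polarizable continuum model of acetonitrile at B3LYP-D3(BJ)/def2-SVP, in electronic energy, lowers the barrier, counted from the reactant at its lowest located minimum, by 1.4 kcal/mol. In the second, going from the gas phase to the SMD (solvation model based on density) continuum model of acetonitrile at B3LYP-D3(BJ)/def2-SVP, in electronic energy, lowers the barrier, counted from the reactant at its lowest located minimum, by 2.2 kcal/mol. The same pair of treatments applies to the other solvent, and there going from the gas phase to a conductor-like polarizable continuum model of toluene at B3LYP-D3(BJ)/def2-SVP, in electronic energy, moves the barrier, counted from the reactant at its lowest located minimum, by 0.7 kcal/mol, which counts as about the same. In the remaining case, going from the gas phase to the SMD (solvation model based on density) continuum model of toluene at B3LYP-D3(BJ)/def2-SVP, in electronic energy, lowers the barrier, counted from the reactant at its lowest located minimum, by 1.4 kcal/mol.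

What does the climb itself come to, method by method? Keeping the structures of the saddle point and of the minima on both sides as B3LYP-D3(BJ)/def2-SVP gave them, the barrier in electronic energy above the reactant at its lowest located minimum in the gas phase is 20.7 kcal/mol at B3LYP-D3(BJ)/def2-SVP, 17.9 kcal/mol at B3LYP-D3(BJ)/6-31G(d), 21.3 kcal/mol at M06-2X/6-31G(d), 22.0 kcal/mol at ωB97X-D/def2-TZVP and 20.2 kcal/mol at ωB97M-V/def2-TZVP. The blind forecast of 21.0 kcal/mol for the barrier in electronic energy above the reactant at its lowest located minimum at ωB97M-V/def2-TZVP//B3LYP-D3(BJ)/def2-SVP in the gas phase lies 0.8 kcal/mol over the calculated value and counts as a hit.

Geometry is the next question, and the closed ring gives the reference point for the new bond. The optimised product shows an N3-N6 distance of 1.35 Å at the product end of the path. The saddle point on the way there has an N3-N6 distance of 1.98 Å at the transition state. The forecast of 2.05 Å for N3-N6 is 0.07 Å longer than the calculated value and counts as a hit.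

The electrons come next. The bond orders are of Wiberg's kind, in the IAO basis and the charges are IAO charges, at B3LYP-D3(BJ)/def2-SVP. Along the path the bonds change in one stage. The two ends of the new bond can be followed through their charges, starting with N3 with a charge of -0.32 e at the reactant end of the path and N3 with a charge of -0.18 e at the transition state. The far end of the azide chain has N6 with a charge of -0.13 e at the reactant end of the path and N6 with a charge of -0.07 e at the transition state. How far have the bonds come at the saddle point? The three bonds that change carry a bond order of 0.45 for N3-N6, a bond order of 1.18 for C7-N4 and a bond order of 2.09 for N5-N6. Measured against the whole path, N3-N6 has made 37% of its change in bond order. The blind forecast that the transition state would be central does not hold: the saddle point is early.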